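Look at the left side of `C1CC([NH2+:4][BH3-:7])C1.COC[N:5]=[CH2:3]>>C1CC([NH:4][BH2:7])C1.COC[NH:5][CH3:3]`. N4 carries the cyclobutyl group, the hydrogen H4 and the boron B7. B7 carries H7 and two other hydrogens. As drawn, N4 bears a positive formal charge and B7 a negative one. In the second molecule, C3 is a methylene end joined by a double bond to N5, and N5 carries the methoxymethyl group.

What must change to reach the right side? H4 has to pass from N4 to N5, and H7 from B7 to C3. H4-N4 and B7-H7 break, while H4-N5 and H7-C3 form. C3-N5 drops to a single bond. On the right, both formal charges are gone and the two molecules are neutral. The step drawn here, read from left to right, is a transfer of two hydrogens from an amine borane to an imine.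

How high is the saddle point between the two sides? One saddle point can be quoted as several barriers, all of them correct, and each of them starts from a convention. What follows is electronic energy at ωB97M-V/def2-TZVP on geometries from B3LYP-D3(BJ)/def2-SVP in the gas phase, with each barrier counted from the separated molecules, wherever nothing else is named. On this count the step has an 11.2 kcal/mol barrier in electronic energy above the separated molecules at ωB97M-V/def2-TZVP//B3LYP-D3(BJ)/def2-SVP in the gas phase.

What does the same saddle point give at other levels? One set of structures, the saddle point and the minima on both sides as optimised at B3LYP-D3(BJ)/def2-SVP, gives a barrier in electronic energy above the separated molecules in the gas phase of 2.8 kcal/mol at B3LYP-D3(BJ)/def2-SVP, 5.3 kcal/mol at B3LYP-D3(BJ)/6-31G(d), 8.5 kcal/mol at M06-2X/6-311+G(d,p), 9.8 kcal/mol at M06-2X/def2-TZVP and 11.2 kcal/mol at ωB97M-V/def2-TZVP.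

How does each of these stand against the level of the geometry? Take the change of basis set alone: set against B3LYP-D3(BJ)/def2-SVP, B3LYP-D3(BJ)/6-31G(d)//B3LYP-D3(BJ)/def2-SVP raises the barrier, counted from the separated molecules, by 2.5 kcal/mol; both barriers are in electronic energy in the gas phase. Now take a new functional as well: set against B3LYP-D3(BJ)/def2-SVP, M06-2X/6-311+G(d,p)//B3LYP-D3(BJ)/def2-SVP raises the barrier, counted from the separated molecules, by 5.7 kcal/mol; both barriers are in electronic energy in the gas phase. The same functional with its other basis set comes next: set against B3LYP-D3(BJ)/def2-SVP, M06-2X/def2-TZVP//B3LYP-D3(BJ)/def2-SVP raises the barrier, counted from the separated molecules, by 7.0 kcal/mol; both barriers are in electronic energy in the gas phase.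

And what does a continuum around the molecules do to the barrier? The calculation has two models for each of two solvents. For the first solvent, at B3LYP-D3(BJ)/def2-SVP, in electronic energy, a conductor-like polarizable continuum model of acetonitrile in place of the gas phase raises the barrier, counted from the separated molecules, by 9.1 kcal/mol. With its second model, at B3LYP-D3(BJ)/def2-SVP, in electronic energy, the SMD (solvation model based on density) continuum model of acetonitrile in place of the gas phase raises the barrier, counted from the separated molecules, by 9.4 kcal/mol. For the other solvent, at B3LYP-D3(BJ)/def2-SVP, in electronic energy, a conductor-like polarizable continuum model of toluene in place of the gas phase raises the barrier, counted from the separated molecules, by 5.0 kcal/mol. With its second model, at B3LYP-D3(BJ)/def2-SVP, in electronic energy, the SMD (solvation model based on density) continuum model of toluene in place of the gas phase raises the barrier, counted from the separated molecules, by 4.1 kcal/mol.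

Where does the step lead once the saddle point is passed? The path has a reaction energy of -27.9 kcal/mol in electronic energy between the minima at the two ends of the path at B3LYP-D3(BJ)/def2-SVP in the gas phase. The step has a reaction energy of -26.9 kcal/mol in electronic energy between the minima at the two ends of the path at ωB97M-V/def2-TZVP//B3LYP-D3(BJ)/def2-SVP in the gas phase.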